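What sits at the atoms that react in these two molecules, and what becomes of each bond between them?

Let us read it off the drawing: `[CH:8]#[N+:3][NH-:1].N#CC1=CC(=O)[CH:6]=[CH:4]C1=O>>N#CC1=CC(=O)[C@H:6]2[NH:1][N:3]=[CH:8][C@H:4]2C1=O`. C8 bears one hydrogen and N1 bears one hydrogen, and neither end of the small molecule carries any other substituent. C4 and C6 each bear one hydrogen, and each stands next to a carbonyl carbon of the ring. As drawn, from left to right, this step is a 1,3-dipolar cycloaddition of a nitrile imine to an alkene.

The small molecule is a chain of three atoms: C8 is triple-bonded to N3, N3 carries a formal positive charge, and N1 carries the formal negative charge. The other molecule is a cyano-substituted quinone, a six-membered ring with two carbonyl groups across from each other. The cyano group stands on the ring's other double bond, at the carbon joined to the carbonyl carbon next to C4.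

On the product side stands a single molecule with two fused rings. C8-C4 and N1-C6 are new bonds. No bond is lost outright: C8-N3 drops to a double bond, and C4-C6 drops to a single bond. The new five-membered ring contains C4, C6, N1, N3 and C8, and the two formal charges are gone. C4 and C6 are now drawn as stereocentres.

A reaction energy is the difference between the separate, relaxed molecules of the two sides; all energies are electronic energies in the gas phase; the two levels differ in how the energy is computed, not in the structures: the geometries are those of B3LYP-D3(BJ)/def2-SVP. From B3LYP/def2-SVP to B3LYP-D3(BJ)/def2-SVP this step's reaction energy goes from -50.9 kcal/mol to -57.2 kcal/mol, a shift of -6.3 kcal/mol. For this class (323 counted steps), the same change of level shifts the reaction energy by -7.1 kcal/mol in the median, by -9.2 kcal/mol to -5.6 kcal/mol in eight of ten; among those counted, this step lies inside that span. For a further step in this class, take 7.1 kcal/mol off its reaction energy at B3LYP/def2-SVP to estimate the one at B3LYP-D3(BJ)/def2-SVP, allowing 2.1 kcal/mol (how far that span reaches from its median); what the margin covers is the shift's spread among the counted steps, not the error of either level. This step by the rule: -50.9 kcal/mol less 7.1 kcal/mol comes to -58.0 kcal/mol; at B3LYP-D3(BJ)/def2-SVP the calculation gives -57.2 kcal/mol; the two values lie 0.8 kcal/mol apart, inside the margin.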